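How far along its path does the saddle point of this step lie, and where does that stand among the other steps of its kind?

Begin at the reactant end of the path, before any bond has started to change. The reaction as drawn is `c1coc([C:1]2=[CH:2][CH:8]=[CH:9][C@H:7]2[SiH3:3])c1>>c1coc([C@@:1]2([SiH3:3])[CH:7]=[CH:9][CH:8]=[CH:2]2)c1`. As drawn, from left to right, this step is a [1,5]-sigmatropic shift of a silyl group around a cyclopentadiene ring.

Take the reactant atom by atom. Its cyclopentadiene ring has five carbons, which run C1, C2, C8, C9, C7 around the ring, and C7 closes back onto C1. Two ring bonds are drawn double, C1-C2 and C8-C9. C2-C8 and C7-C9 are drawn single. C7 is the one ring carbon with no double bond, and it carries the silyl group, bound through Si3, and one hydrogen. Si3 carries three hydrogens. Its ring neighbour C1 carries a furan ring, joined through the furan carbon next to the oxygen. C2, C8 and C9 each carry one hydrogen.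

Now walk across to the product. The silyl group goes from C7 to its neighbour C1. The Si3-C7 bond breaks and the new bond Si3-C1 forms. These are the one bond that forms and the one bond that breaks in this step. The ring bonds answer to that change. C1-C2 drops to a single bond, and C8-C9 drops to a single bond. C7-C9 rises to a double bond, and C2-C8 rises to a double bond.

What stands at the end of the path is a cyclopentadiene ring with the same five carbons. C1 is now the ring carbon with no double bond, and it carries both the silyl group and the furan ring. C7 now carries its one hydrogen and is drawn with a double bond to C9. The furan ring keeps all its bonds as drawn, and Si3 keeps its three hydrogens. So the silyl group starts on a ring carbon that carries a hydrogen and ends on a ring carbon that carries the furan ring.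

How far a bond has come means the share that it has made of its change in Wiberg bond order between the path's two ends; energies are electronic, at B3LYP-D3(BJ)/def2-SVP, in the gas phase, counted from the minimum at the reactant end of the path. 17.7 kcal/mol is the barrier, +8.3 kcal/mol the reaction energy. The saddle point in numbers: Si3-C1 2.16 Å (bond order 0.42) and Si3-C7 2.20 Å (bond order 0.39). The 152 steps of its class, computed alike, have a median of 51% for how far the two forming and breaking bonds have come at the saddle point, and eight of ten lie between 49% and 54%; here it is 55% on the mean: this step lies at the upper edge of that span, within a point of its end. Up to a reaction energy of +1.4 kcal/mol, their median, these steps make up the half with the lower reaction energies, with saddle points at a median of 50%; the other half at 52%: in this class the bonds have come less far at the saddle points of the steps with the lower reaction energies; this step is of the half with the higher reaction energies. Beside two other classes computed alike, from the most downhill on, each with its median reaction energy and the median of how far the bonds have come at its saddle points: a 1,3-dipolar cycloaddition of a nitrile sulfide to an alkene, 410 steps: -33.6 kcal/mol, 27%; a [2+2] cycloaddition of a ketene with an alkene to a cyclobutanone, 53 steps: -28.4 kcal/mol, 41%; this step's class, 152 steps: +1.4 kcal/mol, 51%. In this step's class the bonds have come within 3 points of the class's median in eight of ten or more of the steps: so much to allow for on a next step of the class; less far the lower that next step's reaction energy. At the more reliable ωB97M-V/def2-TZVP the median reaction energy for the 1,3-dipolar cycloaddition of a nitrile sulfide to an alkene would be about -44 kcal/mol in place of -33.6 kcal/mol.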